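Which bonds change in the step `N#C[C:4]1=[C:1](C#N)[C@:11]2(c3ccccc3)[CH:3]=[CH:8][C@H:2]1[CH2:10][CH2:9]2>>N#C[c:4]1[c:1](C#N)[c:11](-c2ccccc2)[cH:3][cH:8][cH:2]1.[CH2:10]=[CH2:9]`, and what correction does its barrier take?

As drawn, from left to right, this step is a retro-Diels-Alder loss of an alkene from a bicyclooctadiene to an arene.

Two bonds have to break, C11-C9 and C2-C10; every other bond that changes joins atoms already bonded in the reactant. Both broken bonds lie in the same part of the reactant, `N#C[C:4]1=[C:1](C#N)[C@:11]2(c3ccccc3)[CH:3]=[CH:8][C@H:2]1[CH2:10][CH2:9]2`. This molecule is bicyclic, with C11 and C2 as its bridgeheads and three bridges of two carbons each between them. One bridge is C1 and C4, joined by a double bond, and each of these two atoms bears a cyano group; C1 stands on C11 and C4 on C2. A further bridge is C3 and C8, also joined by a double bond, and each bears one hydrogen; C3 stands on C11 and C8 on C2. The remaining bridge is C9 and C10, two methylene carbons joined by a single bond; C9 stands on C11 and C10 on C2. The bridgehead C11 bears the phenyl group, and the bridgehead C2 bears one hydrogen.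

Breaking C11-C9 and C2-C10 releases the methylene pair as one molecule, in which C10-C9 rises to a double bond: ethene, `C=C`. The single bonds C11-C1, C11-C3, C4-C2 and C2-C8 gain double-bond character, and the double bonds C1-C4 and C8-C3 become bonds of a new ring. That ring is the benzene ring of `N#C[c:4]1[cH:2][cH:8][cH:3][c:11](-c2ccccc2)[c:1]1C#N`, made of the other six carbons: C11 now has three carbon neighbours, one of them in the phenyl group, C1 and C4 keep their cyano groups on adjacent ring atoms, and C3, C8 and C2 each keep one hydrogen.

In this class one molecule passes through the saddle point; level, geometries and harmonic frequencies: B3LYP-D3(BJ)/def2-SVP, gas phase; both barriers count from the reactant at its lowest located minimum. Zero-point energy is what a molecule's vibrations keep at absolute zero; a barrier takes in its change from starting point to saddle point. In electronic energy 28.2 kcal/mol, with zero-point energy 25.5 kcal/mol: this reaction's correction comes to -2.7 kcal/mol. Four in five of 113 counted reactions of the class show a correction from -3.0 kcal/mol to -2.5 kcal/mol, median -2.7 kcal/mol. What to try on a further reaction of the class: take off 2.7 kcal/mol, allow a margin of 0.3 kcal/mol; at least four cases in five stayed inside that. Here: 28.2 kcal/mol less 2.7 kcal/mol leaves 25.5 kcal/mol, against 25.5 kcal/mol computed: 0.0 kcal/mol apart, inside the margin.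

How often such an estimate holds was counted on some computed cases of the class; for further cases it may hold less often.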